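`Clc1ccc([C:7]#[N+:6][S-:9])cc1.Cl[C:8]#[CH:1]>>Clc1ccc(-[c:7]2[n:6][s:9][c:8](Cl)[cH:1]2)cc1`

`Clc1ccc([C:7]#[N+:6][S-:9])cc1.C[C:8]#[CH:1]>>C[c:8]1[s:9][n:6][c:7](-c2ccc(Cl)cc2)[cH:1]1`

Taken from left to right as drawn, the one reaction is a 1,3-dipolar cycloaddition of a nitrile sulfide to an alkyne and so is the other.

The chloro member and the methyl member differ at one position: C8 carries a chlorine atom in the chloro member and a methyl group in the methyl member. The left-hand side of each reaction holds two molecules. One is the same in both members: the nitrile sulfide `[S-:9][N+:6]#[C:7]c1ccc(Cl)cc1`, a chain of C7, N6 and S9 with a triple bond C7-N6, a positive formal charge on N6, a negative formal charge on S9 and a chlorophenyl group on C7. The other is an alkyne with a triple bond C1-C8: `[CH:1]#[C:8]Cl` in the chloro member, `[CH:1]#[C:8]C` in the methyl member. The right-hand side holds one molecule, `Clc1ccc(-[c:7]2[cH:1][c:8](Cl)[s:9][n:6]2)cc1` in the chloro member and `C[c:8]1[cH:1][c:7](-c2ccc(Cl)cc2)[n:6][s:9]1` in the methyl member, each with a five-membered ring of C7, N6, S9, C8 and C1. Two bonds are new there, C7-C1 and S9-C8. The triple bonds C7-N6 and C1-C8 are gone, each pair of atoms now being joined by a ring bond, and the formal charges are gone as well. The changed group sits directly on C8, an atom whose bonds change; in the ring, that atom stands between S9 and C1.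

Which member has the lower, that is the more negative, reaction energy is said only for differences above 1.0 kcal/mol; reactants and products keep their gas-phase structures, and the solvent model is applied to these in a single-point calculation; either member's reaction energy is a difference between the separate, relaxed molecules of the two sides: right-hand side less left-hand side; the level B3LYP-D3(BJ)/def2-SVP and electronic energy are common to the four reaction energies. In the gas phase the reaction energy of the chloro member is -84.5 kcal/mol and that of the methyl member -79.8 kcal/mol, so that the chloro member lies 4.7 kcal/mol lower. For the reaction energy in a conductor-like polarizable continuum model of toluene the calculation returns -82.8 kcal/mol for the chloro member and -78.1 kcal/mol for the methyl member; the chloro member's reaction energy is the lower of the two, by 4.7 kcal/mol. Subtracting the chloro member's reaction energy from the methyl member's gives the energy of a formal exchange: the methyl member's reaction forwards, the chloro member's backwards. On going from the gas phase to the conductor-like model of toluene the reaction energy of the chloro member shifts by +1.7 kcal/mol, the one of the methyl member by +1.7 kcal/mol; the difference is +4.7 kcal/mol both times: unchanged to the tenth. For this class the count runs over 363 pairs, which draw on 281 reactions: 0.2 kcal/mol is the median size of a difference's change, 1.8 kcal/mol that of a reaction energy's shift; in eight pairs out of ten the change is 0.6 kcal/mol or less; ranking is possible in the gas phase for 186 pairs: in the conductor-like model of toluene the ranking comes out the same in 176, opposite in none, too close to call in 10; this pair is part of that count. If a further pair from the class is to be judged, the difference in the gas phase serves as the estimate in the conductor-like model of toluene, to within 0.6 kcal/mol eight times out of ten; in 176 of the 186 ranked pairs the lower member stays the same; the 0.2 kcal/mol of a difference compares with 1.8 kcal/mol for a reaction energy on its own: at least double; the accuracy of the continuum model is not what these counts test. In this pair the difference is the same to the tenth at both settings, within the rule's 0.6 kcal/mol; in the gas phase as in the conductor-like model of toluene, the lower reaction energy belongs to the chloro member.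

How often such an estimate holds was counted on some computed cases of the class; for further cases it may hold less often.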